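`C[C:4](C)=[C:7]=O.Cl[C:2]#[CH:3]`

I look at what is drawn before anything else. C4 carries two methyl groups and has a double bond to C7. C7 has a double bond to oxygen. In the partner, C2 carries a chlorine and C3 carries a hydrogen, and a triple bond joins them. I write the step down: `C[C:4](C)=[C:7]=O.Cl[C:2]#[CH:3]>>C[C:4]1(C)[C:7](=O)[C:2](Cl)=[CH:3]1`. As drawn, from left to right, this step is a [2+2] cycloaddition of a ketene with an alkyne to a cyclobutenone. Reading the two sides, I see C4-C3 and C7-C2 form, C4-C7 drops to a single bond, and C2-C3 drops to a double bond. The product is drawn with a four-membered ring.

How hard should this be? The forecaster reasoned that C7 would be the electrophilic site. The forecaster assumed that the two methyl groups would hinder C4. The forecaster thought the alkyne a poorer partner than an electron-rich alkene. It reasoned that chlorine would give only weak activation. The forecaster concluded that these points would fix the height of the barrier. I turn to the overall step. The forecaster reasoned that two pi bonds would be traded for two new sigma bonds, a strongly favourable exchange. The forecaster expected the four-membered ring to reduce that gain without cancelling it. A clearly downhill step was what it expected.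

Now I need a number. Unless something else is named, an energy here is an electronic energy at ωB97M-V/def2-TZVP on geometries from B3LYP-D3(BJ)/def2-SVP in the gas phase, and a barrier is counted from the separated molecules. The calculation gives a barrier in electronic energy above the separated molecules at ωB97M-V/def2-TZVP//B3LYP-D3(BJ)/def2-SVP in the gas phase that comes to 31.0 kcal/mol. The blind forecast of 25.0 kcal/mol for the barrier in electronic energy above the separated molecules at ωB97M-V/def2-TZVP//B3LYP-D3(BJ)/def2-SVP in the gas phase was 6.0 kcal/mol too low.

I commit to that saddle point and take the kinds of energy one at a time. Next comes a barrier in electronic energy with zero-point energy above the separated molecules at ωB97M-V/def2-TZVP//B3LYP-D3(BJ)/def2-SVP in the gas phase that comes to 30.7 kcal/mol. Enthalpy is my next stop, with a barrier in enthalpy above the separated molecules at ωB97M-V/def2-TZVP//B3LYP-D3(BJ)/def2-SVP in the gas phase that comes to 30.3 kcal/mol.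

The free energy of activation is the difference in free energy between the saddle point and the separated reactants, the quantity a rate depends on. The harmonic treatment yields a barrier in free energy (harmonic, 1 atm) above the separated molecules at ωB97M-V/def2-TZVP//B3LYP-D3(BJ)/def2-SVP in the gas phase that comes to 40.8 kcal/mol. Going from electronic energy to free energy (harmonic, 1 atm) at B3LYP-D3(BJ)/def2-SVP in the gas phase raises the barrier, counted from the separated molecules, by 9.8 kcal/mol. I treat the low modes next and arrive at a barrier in free energy (low modes after Grimme, 1 atm) above the separated molecules at ωB97M-V/def2-TZVP//B3LYP-D3(BJ)/def2-SVP in the gas phase that comes to 41.4 kcal/mol.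

The standard state is the last thing on my list. Changing it in the harmonic treatment leaves me with a barrier in free energy (harmonic, 1 M) above the separated molecules at ωB97M-V/def2-TZVP//B3LYP-D3(BJ)/def2-SVP in the gas phase that comes to 38.9 kcal/mol. With the low modes treated after Grimme, I reach a barrier in free energy (low modes after Grimme, 1 M) above the separated molecules at ωB97M-V/def2-TZVP//B3LYP-D3(BJ)/def2-SVP in the gas phase that comes to 39.5 kcal/mol.

Where does the step lead? I start with a reaction energy in electronic energy between the minima at the two ends of the path at B3LYP-D3(BJ)/def2-SVP in the gas phase that comes to -47.5 kcal/mol. I then take a reaction energy in electronic energy between the minima at the two ends of the path at ωB97M-V/def2-TZVP//B3LYP-D3(BJ)/def2-SVP in the gas phase that comes to -47.7 kcal/mol. I finish with a reaction energy in electronic energy between the separate, relaxed molecules of the two sides at ωB97M-V/def2-TZVP//B3LYP-D3(BJ)/def2-SVP in the gas phase that comes to -50.6 kcal/mol. For the energy of the whole step, the blind forecast of -30.0 kcal/mol for the reaction energy in electronic energy between the separate, relaxed molecules of the two sides at ωB97M-V/def2-TZVP//B3LYP-D3(BJ)/def2-SVP in the gas phase was 20.6 kcal/mol too high.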